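`O=C[C@@H:7]([O:8][CH:1]=[O:5])[CH2:9]C(F)(F)F`

Let us start with what sits on the board. C7 carries an aldehyde group and also O8 of the ester group, and its neighbour C9 carries a trifluoromethyl group and H9. C1 is the ester carbon, bonded to both O8 and O5. The step as drawn is `O=C[C@@H:7]([O:8][CH:1]=[O:5])[CH2:9]C(F)(F)F>>[OH:5][CH:1]=[O:8].O=C/[CH:7]=[CH:9]/C(F)(F)F`.

As drawn, from left to right, this step is an ester pyrolysis (syn elimination of an acid from a carboxylic or carbonic ester).

Reading the two sides against each other, we see that H9-O5 forms, H9-C9 breaks and C7-O8 breaks. C9-C7 rises to a double bond, O8-C1 rises to a double bond, and C1-O5 drops to a single bond. At the transition state the reacting atoms form a ring of six atoms. This is the s-cis case: the non-reacting carbonyl group on C7 has its oxygen on the same side of its bond to C7 as the forming double bond C9-C7.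

What should we expect from these structures alone? The forecaster thought the trifluoromethyl group would make H9 more acidic. The forecaster expected the aldehyde group and the trifluoromethyl group to bring the barrier down somewhat. The forecaster reasoned that C7-O8 would be reluctant to ionize next to the aldehyde group. It expected H9-O5 to change before C7-O8. The forecaster pictured one continuous stage through a single transition state. A central transition state was also expected, since bond breaking should be advanced by that point.

Now we walk the path. Unless something else is named, an energy here is an electronic energy at B3LYP-D3(BJ)/def2-SVP in the gas phase and a barrier is counted from the minimum at the reactant end of the path. The bond orders are of Wiberg's kind, in the IAO basis. Our attention goes to C7-O8 and its companions, H9-O5 and H9-C9. Once 4% of the stretch of the path in which the bonds change lies behind, the electronic energy at B3LYP-D3(BJ)/def2-SVP in the gas phase has come to 16.5 kcal/mol above the minimum at the reactant end of the path; H9-O5 measures 1.83 Å (bond order 0.04), H9-C9 measures 1.09 Å (0.87), C7-O8 measures 1.55 Å (0.85).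

Where does the transition state lie? The transition state lies at 62% of the stretch of the path in which the bonds change. The blind forecast that the transition state would be central holds: the three forming and breaking bonds have made 55% of their change in bond order at the transition state, on average: by that measure (under 40% early, over 60% late) it is central; where it lies on the way, in per cent of the stretch, is another measure.

How high is the saddle point? The calculation gives a barrier of 51.6 kcal/mol above the minimum at the reactant end of the path, in electronic energy at ωB97M-V/def2-TZVP//B3LYP-D3(BJ)/def2-SVP in the gas phase. Beside it stands a barrier of 47.1 kcal/mol above the minimum at the reactant end of the path, in electronic energy at B3LYP-D3(BJ)/def2-SVP in the gas phase. The blind forecast of 37.0 kcal/mol for the barrier in electronic energy above the minimum at the reactant end of the path at B3LYP-D3(BJ)/def2-SVP in the gas phase was 10.1 kcal/mol too low.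

Do H9-O5, H9-C9 and C7-O8 change together or one after the other? At the transition state, H9-O5, H9-C9 and C7-O8 are about equally far along. Bond by bond, H9-O5 reaches half of its change at 61% of the stretch of the path in which the bonds change, H9-C9 reaches half of its change at 61% of that stretch and C7-O8 reaches half of its change at 59% of that stretch. The blind forecast that H9-O5 would change before C7-O8 along the path stays open: the calculation does not settle it. As for the shape of the path, the forecast that the path would run in one stage holds: the path has a single stage.

We return to H9-O5, H9-C9 and C7-O8 beyond the saddle point. Once 98% of the stretch of the path in which the bonds change lies behind, the electronic energy at B3LYP-D3(BJ)/def2-SVP in the gas phase has come to 31.7 kcal/mol above the minimum at the reactant end of the path; H9-O5 measures 0.98 Å (bond order 0.75), H9-C9 measures 1.80 Å (0.07), C7-O8 measures 2.15 Å (0.10).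

The point at 98% of that stretch is not the path's end: its energy stands 22.8 kcal/mol above the minimum at the product end of the path. The step carries a reaction energy that comes to 8.9 kcal/mol between the minima at the two ends of the path, in electronic energy at B3LYP-D3(BJ)/def2-SVP in the gas phase.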